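`CCCC[S:8]C.COC(=O)[CH2:2][Cl:6]`

On the left, the sulfur S8 of `CCCC[S:8]C` carries a butyl group and a methyl group. Its partner `COC(=O)[CH2:2][Cl:6]` has a methylene carbon, C2, that bears the chlorine Cl6 and the ester group. Drawn in full, the step is `CCCC[S:8]C.COC(=O)[CH2:2][Cl:6]>>CCCC[S@@+:8](C)[CH2:2]C(=O)OC.[Cl-:6]`. S8-C2 forms and C2-Cl6 breaks, so S8 ends with a positive formal charge and Cl6 leaves as chloride. The step drawn here, read from left to right, is a bimolecular alkylation of a sulfide by an alkyl halide to a sulfonium salt.

What should such a step cost? From the structures one would expect the sulfur lone pair to reach C2 from the back. The forecaster reasoned that a primary carbon with no branching would leave that approach open. It thought the neighbouring ester group would lower the barrier compared with a plain primary alkyl chloride. The soft sulfur should pair well with a soft carbon electrophile. Two neutral molecules would have to separate charge on the way up, and the forecaster expected the polar surroundings to lower that transition state. It expected a barrier typical of an activated primary halide with a neutral sulfur nucleophile.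

And where should the step end? Making a cation and a free chloride would be costly without a medium. The forecaster argued that the surroundings would stabilise both ions enough to bring the step close to thermoneutral. It committed to a slightly negative reaction energy because the sulfur-carbon bond should be strong and the ions well solvated.

How high is the climb? Energies are given in electronic energy at ωB97M-V/def2-TZVP//B3LYP-D3(BJ)/ma-def2-SVP (with p functions on hydrogen) in a conductor-like polarizable continuum model of acetonitrile, unless something else is named, and a barrier is counted from the separated molecules; the geometries were optimised in that medium too. The calculation gives a barrier of 18.3 kcal/mol in electronic energy above the separated molecules at ωB97M-V/def2-TZVP//B3LYP-D3(BJ)/ma-def2-SVP (with p functions on hydrogen) in a conductor-like polarizable continuum model of acetonitrile. The blind forecast of 20.0 kcal/mol for the barrier in electronic energy above the separated molecules at ωB97M-V/def2-TZVP//B3LYP-D3(BJ)/ma-def2-SVP (with p functions on hydrogen) in a conductor-like polarizable continuum model of acetonitrile came out 1.7 kcal/mol too high, which counts as a hit.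

From where is that climb counted? The separated molecules are one zero, and the complex of the two partners is another. That second count yields a barrier of 21.5 kcal/mol in electronic energy above the complex of the two partners at ωB97M-V/def2-TZVP//B3LYP-D3(BJ)/ma-def2-SVP (with p functions on hydrogen) in a conductor-like polarizable continuum model of acetonitrile. The two zeros can also be set against each other directly. Counted from the complex of the two partners the barrier in electronic energy at B3LYP-D3(BJ)/ma-def2-SVP (with p functions on hydrogen) in a conductor-like polarizable continuum model of acetonitrile is 4.2 kcal/mol higher than counted from the separated molecules. The depth of the complex is no sharp number here: in a double-zeta basis close partners borrow each other's basis functions, and that lowers both the complex and the transition state by a few kcal/mol against the separated molecules.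

How far does the answer depend on the method applied to fixed structures? On the geometries optimised at B3LYP-D3(BJ)/ma-def2-SVP (with p functions on hydrogen), the saddle point's and those of the minima on both sides, the barrier in electronic energy above the separated molecules in a conductor-like polarizable continuum model of acetonitrile comes to 8.7 kcal/mol at B3LYP-D3(BJ)/ma-def2-SVP (with p functions on hydrogen), 14.2 kcal/mol at PBE0-D3(BJ)/def2-TZVP, 19.1 kcal/mol at ωB97X-D/def2-TZVP and 18.3 kcal/mol at ωB97M-V/def2-TZVP.

What does the continuum contribute? Going from the gas phase to a conductor-like polarizable continuum model of acetonitrile at B3LYP-D3(BJ)/ma-def2-SVP (with p functions on hydrogen), both on the geometries optimised in a conductor-like polarizable continuum model of acetonitrile, in electronic energy, lowers the barrier, counted from the separated molecules, by 7.2 kcal/mol. Two further media complete the comparison. Going from the gas phase to a conductor-like polarizable continuum model of dichloromethane at B3LYP-D3(BJ)/ma-def2-SVP (with p functions on hydrogen), both on the geometries optimised in a conductor-like polarizable continuum model of acetonitrile, in electronic energy, lowers the barrier, counted from the separated molecules, by 6.3 kcal/mol. Going from the gas phase to a conductor-like polarizable continuum model of water at B3LYP-D3(BJ)/ma-def2-SVP (with p functions on hydrogen), both on the geometries optimised in a conductor-like polarizable continuum model of acetonitrile, in electronic energy, lowers the barrier, counted from the separated molecules, by 7.4 kcal/mol.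

Where does the step lead? The two sides differ by a -1.6 kcal/mol reaction energy in electronic energy between the separate, relaxed molecules of the two sides at ωB97M-V/def2-TZVP//B3LYP-D3(BJ)/ma-def2-SVP (with p functions on hydrogen) in a conductor-like polarizable continuum model of acetonitrile. The blind forecast of -4.0 kcal/mol for the reaction energy in electronic energy between the separate, relaxed molecules of the two sides at ωB97M-V/def2-TZVP//B3LYP-D3(BJ)/ma-def2-SVP (with p functions on hydrogen) in a conductor-like polarizable continuum model of acetonitrile came out 2.4 kcal/mol too low. The path has a -2.4 kcal/mol reaction energy in electronic energy between the minima at the two ends of the path at ωB97M-V/def2-TZVP//B3LYP-D3(BJ)/ma-def2-SVP (with p functions on hydrogen) in a conductor-like polarizable continuum model of acetonitrile. The same minima show a -6.7 kcal/mol reaction energy in electronic energy between the minima at the two ends of the path at B3LYP-D3(BJ)/ma-def2-SVP (with p functions on hydrogen) in a conductor-like polarizable continuum model of acetonitrile.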